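The question is which bonds change in the step below, where its transition state lies, and how high its barrier is.

The reaction as drawn is `C[S@@:7](=[O:1])[C:8]1(C)CC[CH2:3]1>>C[S:7][OH:1].C[C:8]1=[CH:3]CC1`. The reactant `C[S@@:7](=[O:1])[C:8]1(C)CC[CH2:3]1` holds a four-membered carbon ring. Its sulfur, S7, carries a methyl group and the doubly bonded oxygen O1, and its remaining bond goes to the ring carbon C8. C8 bears a methyl group of its own. C3 is the ring neighbour of C8, a methylene carbon, and one of its two hydrogens is the named H3. On the right-hand side stand two molecules. In `C[S:7][OH:1]`, S7 still holds its methyl group and O1, and the former H3 now sits on O1. The other molecule, `C[C:8]1=[CH:3]CC1`, keeps the carbon ring and the methyl group on C8, and it has a double bond between C8 and C3.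

As drawn, from left to right, this step is a sulfoxide syn elimination.

Comparing the two sides gives the drawn changes: H3-O1 forms, while H3-C3 and C8-S7 break. C3-C8 rises to a double bond, and S7-O1 drops to a single bond. The hydrogen H3 therefore passes from carbon to oxygen, and the sulfur group parts from the ring.

The answer rests on a computed reaction path. The setting, unless another is named: electronic energy, B3LYP-D3(BJ)/def2-SVP, the gas phase, with a barrier measured from the minimum at the reactant end of the path. In addition, the charges are IAO charges and the bond orders are of Wiberg's kind, in the IAO basis.

The atoms to look at are H3, O1, C3, C8 and S7. At 5% of the stretch of the path in which the bonds change, the electronic energy at B3LYP-D3(BJ)/def2-SVP in the gas phase is 8.1 kcal/mol above the minimum at the reactant end of the path, with H3-O1 at 2.02 Å (bond order 0.04), H3-C3 at 1.10 Å (0.90), C8-S7 at 2.07 Å (0.72).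

Where does the transition state lie? The transition state comes at 58% of the stretch of the path in which the bonds change.

How high is the climb to it? The climb comes out as a 26.8 kcal/mol barrier above the minimum at the reactant end of the path, in electronic energy at B3LYP-D3(BJ)/def2-SVP in the gas phase. The same saddle point carries a 39.6 kcal/mol barrier above the minimum at the reactant end of the path, in electronic energy at ωB97M-V/def2-TZVP//B3LYP-D3(BJ)/def2-SVP in the gas phase.

How far have the forming and breaking bonds come there? The three forming and breaking bonds have made 53% of their change in bond order at the transition state, on average: by that measure (under 40% early, over 60% late) it is central; where it lies on the way, in per cent of the stretch, is another measure.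

Which is further along at the transition state, H3-C3 or H3-O1? At the transition state, H3-C3 and H3-O1 are about equally far along.

And along the whole path, do H3-C3 and H3-O1 change at once or one after the other? Along the path H3-C3 and H3-O1 change together. The path has a single stage.

Now return to H3, O1, C3 and the C8-S7 bond. At 96% of the stretch of the path in which the bonds change, the electronic energy at B3LYP-D3(BJ)/def2-SVP in the gas phase is 13.5 kcal/mol above the minimum at the reactant end of the path, with H3-O1 at 0.99 Å (bond order 0.78), H3-C3 at 1.85 Å (0.08), C8-S7 at 2.79 Å (0.07). From the point at 96% of that stretch the energy has 6.2 kcal/mol yet to fall to the minimum at the product end of the path. The calculation gives a reaction energy of 7.3 kcal/mol between the minima at the two ends of the path, in electronic energy at B3LYP-D3(BJ)/def2-SVP in the gas phase. The def2-SVP basis is too small for the bonds of oxidised sulfur. This step's reaction energy is better taken from ωB97M-V/def2-TZVP, which on the same geometries gives +16.5 kcal/mol.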